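`CN(C)C(=O)[C:1]1=[CH:5][CH2:4]C[CH2:7]1>>CN(C)C(=O)[C:1]1=[CH:7]C[CH:4]=[CH:5]1.[H][H]`

`FC(F)(F)[C:1]1=[CH:5][CH2:4]C[CH2:7]1>>FC(F)(F)[C:1]1=[CH:7]C[CH:4]=[CH:5]1.[H][H]`

Read from left to right, both reactions drawn here are of one class: each is a loss of dihydrogen from a five-membered ring (a 1,4-elimination across the ring).

The ring, its labels and its bond changes are the same in both reactions. Each starting molecule is a cyclopentene: five ring carbons, with C1 and C5 joined by the double bond, C4 next to C5, C7 next to C1, and an unlabelled methylene carbon between C4 and C7. C4 carries H4 and C7 carries H7. Two bonds break, H4-C4 and C7-H7, and one new bond forms, H4-H7, which takes both hydrogens off the ring as dihydrogen. In the ring, C4-C5 rises to a double bond, C1-C7 rises to a double bond, and C5-C1 drops to a single bond. The unlabelled methylene carbon keeps its two hydrogens. The products are dihydrogen and a cyclopentadiene with its two double bonds at C1-C7 and C4-C5. The one change is the group on C1: a dimethylcarbamoyl group, attached through its carbonyl carbon, in the dimethylcarbamoyl member, and a trifluoromethyl group in the trifluoromethyl member. Two ring bonds at C1 change order, and C1 stands next to C7, the carbon that gives up H7. C4, the carbon that gives up H4, lies two ring bonds from C1.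

The kind of energy and the level stay the same throughout: electronic energy, at B3LYP-D3(BJ)/def2-SVP; a barrier means, for both members, the height above the reactant at its lowest located minimum; at 1.0 kcal/mol or less a gap counts as too close to call; one set of geometries, from the gas phase, serves both media.

In the gas phase the calculation gives 60.7 kcal/mol for the dimethylcarbamoyl member and 62.2 kcal/mol for the trifluoromethyl member; between the two lies a gap of 1.5 kcal/mol, the dimethylcarbamoyl member being the lower.

The barriers in a conductor-like polarizable continuum model of toluene are 60.4 kcal/mol for the dimethylcarbamoyl member and 61.8 kcal/mol for the trifluoromethyl member; between the two lies a gap of 1.4 kcal/mol, the dimethylcarbamoyl member being the lower.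

Set against the gas phase, the conductor-like model of toluene moves the dimethylcarbamoyl member's barrier by -0.3 kcal/mol and the trifluoromethyl member's by -0.4 kcal/mol; the gap between the two, counted as the trifluoromethyl member's barrier less the dimethylcarbamoyl member's, changes from +1.5 kcal/mol to +1.4 kcal/mol, by 0.1 kcal/mol.

Among 213 counted pairs that 178 reactions of the class form, the same change of medium moves a barrier by 0.4 kcal/mol in the median and a pair's gap by 0.1 kcal/mol, sizes without sign; eight of ten gaps move by 0.1 kcal/mol or less; the order that is called in the gas phase, in 60 pairs, stands in the conductor-like model of toluene in 53, is turned round in none and is too close to call in 7; the count takes in this pair too.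

Turning to a further pair of the class, carry the gap over from the gas phase to the conductor-like model of toluene unchanged and allow 0.1 kcal/mol, which covers eight cases of ten; against a gap's 0.1 kcal/mol, a barrier's own median move is 0.4 kcal/mol: twice as much or more; these numbers leave aside how near the continuum model comes to the truth.

For this pair the gap's move is 0.1 kcal/mol: within the 0.1 kcal/mol that covers eight cases of ten; the dimethylcarbamoyl member has the lower barrier in the gas phase and in the conductor-like model of toluene alike: the order holds.

How often such an estimate holds was counted on some computed cases of the class; for further cases it may hold less often.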